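Start where the forecaster started, with what it could see: the drawn structures, the bonds that change, the level and the medium. What it could not see was any number from the calculation, whether an energy, a distance or a bond order. Here is the step as it lay in front of it: `C[C@:8]12[CH:1]=[CH:5][C@H:4]([CH2:9][CH2:10]1)[C:7]([N+](=O)[O-])=[C:6]2C(F)(F)F>>C[c:8]1[cH:1][cH:5][cH:4][c:7]([N+](=O)[O-])[c:6]1C(F)(F)F.[CH2:9]=[CH2:10]`.

The step drawn here, read from left to right, is a retro-Diels-Alder loss of an alkene from a bicyclooctadiene to an arene.

Read the labels with me. The six carbons C8, C1, C5, C4, C7 and C6 make a ring, and C9 and C10 form a two-carbon bridge across that ring from C4 to C8. C8 carries the methyl group, C6 the trifluoromethyl group and C7 the nitro group, while C4 keeps a hydrogen. The ring double bonds are C1-C5 and C7-C6. What has to happen? Two bonds break, C8-C10 and C4-C9. C9-C10 rises to a double bond, and that pair of carbons leaves as ethylene, `C=C`. The six ring carbons stay behind as the arene `Cc1cccc([N+](=O)[O-])c1C(F)(F)F`.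

What would you predict from that drawing alone? The forecaster reasoned that a new benzene ring and a stable ethylene should release a lot of energy. It concluded that the transition state should be early. An early transition state would leave the two breaking bonds only moderately stretched.

And the barrier? The forecaster judged that flattening the substituted edge of the ring should help the step along. It also thought that the nitro and trifluoromethyl groups should ease the partial negative character developing across the diene part. It concluded that the barrier should sit somewhat below that of the plain bicyclooctadiene skeleton.

What about the two breaking bonds, taken one at a time? The forecaster pictured C8 as a quaternary carbon whose partial radical or cationic character would be conjugated through C6 and C7. It pictured C4 as a mere secondary methine. It expected C8-C10 to be the longer distance at the transition state, with C4-C9 clearly stretched as well.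

Now you can open the calculation. Before any energy, one convention: unless the sentence names something else, read every energy as enthalpy at ωB97M-V/def2-TZVP on geometries from B3LYP-D3(BJ)/def2-SVP in the gas phase and every barrier as measured from the reactant at its lowest located minimum.

Begin with the two sides of the equation, where the calculation has a 2.0 kcal/mol reaction energy in enthalpy between the separate, relaxed molecules of the two sides at ωB97M-V/def2-TZVP//B3LYP-D3(BJ)/def2-SVP in the gas phase. At this level, the reaction enthalpy is less favourable than the large release of energy that the forecaster expected.

How high is the climb between them? It comes out as a 33.1 kcal/mol barrier in enthalpy above the reactant at its lowest located minimum at ωB97M-V/def2-TZVP//B3LYP-D3(BJ)/def2-SVP in the gas phase.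

The blind forecast of 31.0 kcal/mol for the barrier in enthalpy above the reactant at its lowest located minimum at ωB97M-V/def2-TZVP//B3LYP-D3(BJ)/def2-SVP in the gas phase lies 2.1 kcal/mol under the calculated value.

And the shape of the route? The path has a single stage.

Turn next to the geometry, one bond at a time. You begin with C8-C10 measuring 1.58 Å at the reactant end of the path, beside C4-C9 measuring 1.57 Å. The optimised saddle structure has C8-C10 measuring 2.13 Å at the transition state.

The forecast of 2.35 Å for C8-C10 is 0.22 Å longer than the calculated value.

The second breaking bond comes in as C4-C9 measuring 2.08 Å.

The forecast of 2.20 Å for C4-C9 is 0.12 Å longer than the calculated value and counts as a hit.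

Set the pair side by side: C8-C10 at the transition state, 2.13 Å, is longer than C4-C9, 2.08 Å.

Lengths are one measure, and electrons give you another. One more convention here: charges are IAO charges and bond orders are Wiberg bond orders in the IAO basis, at B3LYP-D3(BJ)/def2-SVP.

Look at the leaving fragment, which shows C9-C10 with a bond order of 1.43 at the transition state. Of the ring bonds, the pair drawn double stand at C1-C5 with a bond order of 1.68 and C7-C6 with a bond order of 1.57. Around C8 you find C8-C1 with a bond order of 1.19 and C8-C6 with a bond order of 1.16. Around C4 the ring has C5-C4 with a bond order of 1.19 and C4-C7 with a bond order of 1.18.

Where do the two breaking bonds stand? The calculation has C8-C10 with a bond order of 0.45 and C4-C9 with a bond order of 0.47.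

How far has each one come? Counted as progress, C8-C10 has made 52% of its change in bond order, and C4-C9 has made 50% of its change in bond order.

At the transition state, C8-C10 and C4-C9 are about equally far along.

The two breaking bonds have made 51% of their change in bond order on average at the transition state.

The blind forecast that the transition state would be early does not hold: the transition state is central.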